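Bonds to sort out in `C=[C:7]1[C:4](=O)[O:5][C@H:9]1C>>C=[C:7]=[CH:9]C.O=[C:4]=[O:5]`: C4-C7, C9-O5, C9-C7 and C4-O5. In this step, as in every member of its class, a carbon-carbon bond breaks, a carbon-oxygen bond breaks, a carbon-carbon single bond becomes a double bond and a carbon-oxygen single bond becomes a double bond; the members are steps that start from one molecule, all from two public data sets and recomputed here. Of a structure only the changing bonds, and which of them have an atom in common, decide on membership; 9 non-hydrogen atoms is the largest member's size. The reactant is a single molecule, a beta-lactone with a four-membered ring made of C7, C4, O5 and C9. C4 is the carbonyl carbon of the ring ester: it carries the exocyclic oxygen and is bonded to the ring oxygen O5 and to C7. C7 has no hydrogen on it and carries an exocyclic double bond to a methylene end. C9 is the drawn stereocentre, with one hydrogen and a methyl group on it. Two ring bonds break, on opposite sides of the ring: C4-C7 breaks and C9-O5 breaks. The other two ring bonds stay in place and change order: C9-C7 rises to a double bond, and C4-O5 rises to a double bond. At the transition state the reacting atoms form a ring of four atoms. One product is the allene `C=[C:7]=[CH:9]C`, where C7 is the central carbon with two double bonds, one to the methylene end and one to C9, which bears its hydrogen and methyl group. The other is carbon dioxide, `O=[C:4]=[O:5]`, where C4 bears two double bonds to oxygen and O5 is a terminal atom. The two barriers told here count from the minimum at the reactant end of the path; in this class one molecule passes through the saddle point; all at B3LYP-D3(BJ)/def2-SVP, geometries and harmonic frequencies too, as an ideal gas at 298.15 K and 1 atm. Three terms lead from the electronic barrier to the free energy of activation: zero-point energy, thermal enthalpy, and minus the temperature times the entropy, each as a change. -4.2 kcal/mol: that is the correction of this step, whose barrier is 44.4 kcal/mol in electronic energy and 40.2 kcal/mol in free energy. One molecule keeps its translation and nearly all its rotation: the entropy term alone comes to -1.4 kcal/mol. Over 90 counted steps of the class: a median correction of -3.5 kcal/mol, -4.6 kcal/mol to -2.7 kcal/mol for four in five; this step's correction lies inside that range. For a further step of the class: its electronic barrier less 3.5 kcal/mol, margin 1.1 kcal/mol: enough in at least four of five counted steps. What the median correction gives here, 40.9 kcal/mol, misses the computed 40.2 kcal/mol by 0.7 kcal/mol: inside the margin.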